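The question is how high the barrier of the step `C[Si](C)(C)O[C@@H]1C[C@@H:7]2[N:4]=[N:6][C@H:2]1[CH:1]=[N:9]2>>C[Si](C)(C)O[C@@H]1C[CH:7]=[N:9][CH:1]=[CH:2]1.[N:6]#[N:4]` comes out at each level of theory when one set of structures serves them all.

The trimethylsilyloxy group sits on the ring carbon next to C2, and a methylene group links that carbon to C7. C2 also carries N6 and C1, while C7 also carries N4 and N9. Three bridges of two atoms each therefore join C2 and C7: the nitrogen pair N6-N4, the pair C1-N9, and the pair of carbons with the silyl ether on one of them. Two bonds must break, C2-N6 and N4-C7, and the nitrogen pair leaves as dinitrogen. C2-C1 rises to a double bond, C7-N9 rises to a double bond, N6-N4 rises to a triple bond, and N9-C1 drops to a single bond. The organic product keeps a six-membered ring, and the silyl ether stays on its carbon.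

As drawn, from left to right, this step is a retro-Diels-Alder loss of dinitrogen from the bicyclic adduct of an azine and an alkene.

The saddle point and the minima on both sides were optimised at B3LYP-D3(BJ)/def2-SVP, and every other level here is a single point on those structures. How high is the barrier at the geometry's own level, what do the other levels give for it, what is the reaction energy at each, and how large is each shift against the geometry's own level?

Energies are given in electronic energy at B3LYP-D3(BJ)/def2-SVP in the gas phase, unless something else is named, and a barrier is counted from the reactant at its lowest located minimum. Starting from the level of the optimisation, the calculation finds a barrier of 7.1 kcal/mol above the reactant at its lowest located minimum, in electronic energy at B3LYP-D3(BJ)/def2-SVP in the gas phase. Next comes a barrier of 6.9 kcal/mol above the reactant at its lowest located minimum, in electronic energy at B3LYP/def2-SVP//B3LYP-D3(BJ)/def2-SVP in the gas phase. Another functional on that basis set yields a barrier of 10.6 kcal/mol above the reactant at its lowest located minimum, in electronic energy at PBE0-D3(BJ)/def2-SVP//B3LYP-D3(BJ)/def2-SVP in the gas phase. Three levels remain, all on the other basis set. The first of them supplies a barrier of 8.8 kcal/mol above the reactant at its lowest located minimum, in electronic energy at M06-2X/def2-TZVP//B3LYP-D3(BJ)/def2-SVP in the gas phase. The second single point brings a barrier of 10.6 kcal/mol above the reactant at its lowest located minimum, in electronic energy at ωB97X-D/def2-TZVP//B3LYP-D3(BJ)/def2-SVP in the gas phase. The third delivers a barrier of 10.2 kcal/mol above the reactant at its lowest located minimum, in electronic energy at ωB97M-V/def2-TZVP//B3LYP-D3(BJ)/def2-SVP in the gas phase.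

Now the two sides of the step, in the same order of levels. The computed values open with a reaction energy between the separate, relaxed molecules of the two sides, in electronic energy at B3LYP-D3(BJ)/def2-SVP in the gas phase that comes to -30.8 kcal/mol. Next stands a reaction energy between the separate, relaxed molecules of the two sides, in electronic energy at B3LYP/def2-SVP//B3LYP-D3(BJ)/def2-SVP in the gas phase that comes to -35.6 kcal/mol. The third entry is a reaction energy between the separate, relaxed molecules of the two sides, in electronic energy at PBE0-D3(BJ)/def2-SVP//B3LYP-D3(BJ)/def2-SVP in the gas phase that comes to -22.5 kcal/mol. On the other basis set, the list continues with a reaction energy between the separate, relaxed molecules of the two sides, in electronic energy at M06-2X/def2-TZVP//B3LYP-D3(BJ)/def2-SVP in the gas phase that comes to -35.9 kcal/mol. After it stands a reaction energy between the separate, relaxed molecules of the two sides, in electronic energy at ωB97X-D/def2-TZVP//B3LYP-D3(BJ)/def2-SVP in the gas phase that comes to -34.5 kcal/mol. It closes with a reaction energy between the separate, relaxed molecules of the two sides, in electronic energy at ωB97M-V/def2-TZVP//B3LYP-D3(BJ)/def2-SVP in the gas phase that comes to -34.3 kcal/mol.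

What remains is each shift of the barrier, taken level by level. To begin, going from B3LYP-D3(BJ)/def2-SVP to B3LYP/def2-SVP//B3LYP-D3(BJ)/def2-SVP, in electronic energy in the gas phase, moves the barrier, counted from the reactant at its lowest located minimum, by 0.2 kcal/mol, which counts as about the same. For the other functional on that basis set, going from B3LYP-D3(BJ)/def2-SVP to PBE0-D3(BJ)/def2-SVP//B3LYP-D3(BJ)/def2-SVP, in electronic energy in the gas phase, raises the barrier, counted from the reactant at its lowest located minimum, by 3.5 kcal/mol. On the other basis set, going from B3LYP-D3(BJ)/def2-SVP to M06-2X/def2-TZVP//B3LYP-D3(BJ)/def2-SVP, in electronic energy in the gas phase, raises the barrier, counted from the reactant at its lowest located minimum, by 1.7 kcal/mol. Next, going from B3LYP-D3(BJ)/def2-SVP to ωB97X-D/def2-TZVP//B3LYP-D3(BJ)/def2-SVP, in electronic energy in the gas phase, raises the barrier, counted from the reactant at its lowest located minimum, by 3.5 kcal/mol. Finally, going from B3LYP-D3(BJ)/def2-SVP to ωB97M-V/def2-TZVP//B3LYP-D3(BJ)/def2-SVP, in electronic energy in the gas phase, raises the barrier, counted from the reactant at its lowest located minimum, by 3.1 kcal/mol.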